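Which bonds change when this ring gives off dihydrogen, and what does the calculation say about the barrier of the step?

Start with the groups on the reacting atoms, as drawn in `O=[N+]([O-])c1ccc([C@@H:6]2[CH:11]=[CH:1][CH2:3][CH:7]=[CH:2]2)cc1>>O=[N+]([O-])c1ccc(-[c:6]2[cH:11][cH:1][cH:3][cH:7][cH:2]2)cc1.[H][H]`. As drawn, from left to right, this step is a loss of dihydrogen from a cyclohexa-1,4-diene to an arene. The reactant is a six-membered carbon ring with two double bonds, C11-C1 and C7-C2, and two saturated carbons, C6 and C3, across the ring from one another. C6 carries one hydrogen, H6, and a phenyl ring with a nitro group at its para position. Its ring neighbours, C11 and C2, are alkene carbons. C3 is a methylene carbon: it carries H3 and a second hydrogen that has no label, and its ring neighbours, C1 and C7, are alkene carbons as well. No other substituent stands on the six-membered ring.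

Two bonds break, H6-C6 and C3-H3, and one new bond, H6-H3, forms between the two hydrogens they release. In the ring, C6-C11, C6-C2, C1-C3 and C3-C7 gain double-bond character. What is new in the product is a benzene ring, in which C6 bears the nitrophenyl ring and no hydrogen and C3 bears one hydrogen, and dihydrogen leaves as the second product.

Gas phase, electronic energies, barriers from the reactant at its lowest located minimum; the geometries come from B3LYP-D3(BJ)/def2-SVP. +0.2 kcal/mol: by so much this step's barrier moves from B3LYP-D3(BJ)/def2-SVP, 45.5 kcal/mol, to B3LYP-D3(BJ)/def2-TZVP, 45.7 kcal/mol. Among the 100 steps of its class computed alike the median move is +0.4 kcal/mol; between +0.2 kcal/mol and +0.6 kcal/mol lie eight of ten: this step lies at the lower edge of that span. The barrier at B3LYP-D3(BJ)/def2-TZVP of a next step computed alike is estimated by its barrier at B3LYP-D3(BJ)/def2-SVP with the class's median added, give or take 0.2 kcal/mol: in the class itself that held for eight of ten or more of the steps. Taken as it is, this step's barrier at B3LYP-D3(BJ)/def2-SVP misses the one at B3LYP-D3(BJ)/def2-TZVP by 0.2 kcal/mol; once the median is added the distance is 0.2 kcal/mol (the sum: 45.9 kcal/mol): within the allowance. This step is one of the 100 steps counted.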